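Question: for the shift that turns `[CH2:8]=[CH:3][C@@H:2]([O:1][C:5]#[N:9])Oc1ccccc1` into `O=C=NC/C=C\Oc1ccccc1`, how high is the barrier, and what does that figure depend on?

Start with the groups as drawn. C2 bears two oxygen atoms, that of the phenoxy group and O1 of the cyanate group, and it also carries the vinyl group C3, C8. O1 is bonded to C5, and C5 is triply bonded to N9. In the product N9 sits on C8, the phenoxy oxygen stands on a carbon-carbon double bond, and the cyanate has become an isocyanate. The bond N9-C8 forms and O1-C2 breaks. C2-C3 and O1-C5 rise to double bonds, C3-C8 drops to a single bond, and C5-N9 drops from a triple to a double bond. At the transition state the reacting atoms form a ring of six atoms.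

The forecaster reasoned that positive character would build on C2 as its bond to O1 stretches. It reasoned that the phenoxy oxygen would donate into that centre, so the barrier should lie below the one of an allyl cyanate without this group. The forecaster thought that the change from cyanate to isocyanate would supply the main driving force, and it expected the new aryl vinyl ether to add some stabilisation.

For the energies, the level is ωB97M-V/def2-TZVP//B3LYP-D3(BJ)/def2-SVP in the gas phase and the energies are given in electronic energy, unless something else is named; a barrier is counted from the reactant at its lowest located minimum. The calculation finds a 14.9 kcal/mol barrier in electronic energy above the reactant at its lowest located minimum at ωB97M-V/def2-TZVP//B3LYP-D3(BJ)/def2-SVP in the gas phase. On the height of the saddle point, the blind forecast of 20.0 kcal/mol for the barrier in electronic energy above the reactant at its lowest located minimum at ωB97M-V/def2-TZVP//B3LYP-D3(BJ)/def2-SVP in the gas phase was 5.1 kcal/mol too high. The blind forecast of -22.0 kcal/mol for the reaction energy in electronic energy between the separate, relaxed molecules of the two sides at ωB97M-V/def2-TZVP//B3LYP-D3(BJ)/def2-SVP in the gas phase was 2.0 kcal/mol too high, which counts as a hit.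

Now the kind of energy. With the vibrations at rest included, going from electronic energy to electronic energy with zero-point energy at B3LYP-D3(BJ)/def2-SVP in the gas phase moves the barrier, counted from the reactant at its lowest located minimum, by 0.9 kcal/mol, which counts as about the same. The enthalpy of activation is the difference in heat content between the transition state and the reactant, thermal terms included. For this step, going from electronic energy to enthalpy at B3LYP-D3(BJ)/def2-SVP in the gas phase lowers the barrier, counted from the reactant at its lowest located minimum, by 1.2 kcal/mol. Going from electronic energy to free energy (harmonic, 1 atm) at B3LYP-D3(BJ)/def2-SVP in the gas phase moves the barrier, counted from the reactant at its lowest located minimum, by 0.0 kcal/mol, which counts as about the same. With the other treatment of the low modes and the other standard state, the computed value is a 14.4 kcal/mol barrier in free energy (low modes after Grimme, 1 M) above the reactant at its lowest located minimum at ωB97M-V/def2-TZVP//B3LYP-D3(BJ)/def2-SVP in the gas phase.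

Finally the starting point of the count. Taken from the end of the path itself, the climb comes out as a 14.9 kcal/mol barrier in electronic energy above the minimum at the reactant end of the path at ωB97M-V/def2-TZVP//B3LYP-D3(BJ)/def2-SVP in the gas phase.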